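Start with what is drawn. The first partner, `[H]/[N:2]=[CH:8]/C(=C)C`, is an imine whose carbon C8 carries one hydrogen and an isopropenyl group, while its nitrogen N2 carries one hydrogen. The second partner, `C[CH:7](N)[NH2:1]`, has a carbon C7 that bears a methyl group, two amino groups and the hydrogen H7. One of those amino nitrogens is N1, and H1 sits on it. The products are `[H]/[N:1]=[C:7](\C)N` and `C=C(C)[CH2:8][NH2:2]`. Two hydrogens change partner. C7-H7 breaks and H7-C8 forms. N1-H1 breaks and H1-N2 forms. In the drawings C7-N1 rises to a double bond and C8-N2 drops to a single bond. At the transition state the reacting atoms make a ring of six atoms.

What would one expect from these structures alone? The forecaster reasoned that the two nitrogens on C7 push electron density toward H7, so that H7 should leave with hydride character for the imine carbon. It thought that H1 would be a poor proton to give away while N1 is still a plain amine. The forecaster argued that H1 should turn acidic only once H7 has largely gone, and that N2 would by then be ready to take it. On the sequence, the forecaster concluded that the new bond to C8 would change before the new bond to N2, and that the path would run in two stages through a single saddle point. The forecaster judged that this saddle point would be central. For the height, the forecaster reasoned that the push from the two nitrogens should bring the barrier down, and that the conjugated imine would put a little back.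

Now to the calculation, with two conventions settled beforehand. For the energies, unless something else is named, an energy here is an electronic energy at B3LYP-D3(BJ)/def2-SVP in the gas phase, and a barrier is counted from the complex of the two partners. For the bonds, by bond order is meant the Wiberg bond order in the IAO basis, by charge the IAO charge.

The place to look on the way up is the pair of hydrogens, each between its old atom and its new one: 51% into the stretch of the path in which the bonds change, the electronic energy at B3LYP-D3(BJ)/def2-SVP in the gas phase stands at 28.4 kcal/mol above the complex of the two partners; H7-C8 is 1.44 Å long (bond order 0.36), H1-N2 is 1.55 Å long (0.22), C7-H7 is 1.34 Å long (0.53), N1-H1 is 1.09 Å long (0.70). The top of the climb comes out as a 30.1 kcal/mol barrier in electronic energy above the complex of the two partners at B3LYP-D3(BJ)/def2-SVP in the gas phase. On the same geometries the second method gives a 37.7 kcal/mol barrier in electronic energy above the complex of the two partners at ωB97M-V/def2-TZVP//B3LYP-D3(BJ)/def2-SVP in the gas phase. As for the height, the blind forecast of 27.0 kcal/mol for the barrier in electronic energy above the complex of the two partners at B3LYP-D3(BJ)/def2-SVP in the gas phase came out 3.1 kcal/mol too low.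

Where does the saddle point sit on the way? The blind forecast that the transition state would be central holds: judged by how far the bond changes have come, the transition state is central.

Next, how do the two bonds of H1 behave? In the computed path, along the path N1-H1 and H1-N2 change together. Regarding the two new bonds to hydrogen, the blind forecast that H7-C8 would change before H1-N2 along the path has the numbers leaning its way: they put H7-C8 ahead, though not by enough on every measure for a firm call. On the number of stages, the forecast that the path would run in two stages does not hold: along the path the bonds change in one stage.

What remains is the product end, where the question is where H7 and H1 have come to rest and where the energy stands: 97% into the stretch of the path in which the bonds change, the electronic energy at B3LYP-D3(BJ)/def2-SVP in the gas phase stands at 0.6 kcal/mol below the complex of the two partners; H7-C8 is 1.11 Å long (bond order 0.88), H1-N2 is 1.03 Å long (0.81), C7-H7 is 1.95 Å long (0.04), N1-H1 is 1.71 Å long (0.11).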